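`CC(C)(C)O[C:9](=[CH2:1])[CH2:2][S:3][C:4]#[N:7]>>CC(C)(C)O[C:9]([CH2:1][N:7]=[C:4]=[S:3])=[CH2:2]`

`COC(=O)C[C:9](=[CH2:1])[CH2:2][S:3][C:4]#[N:7]>>COC(=O)C[C:9]([CH2:1][N:7]=[C:4]=[S:3])=[CH2:2]`

Taken from left to right as drawn, the one reaction is a [3,3]-sigmatropic rearrangement of an allylic cyanate or thiocyanate to an isocyanate or isothiocyanate and so is the other.

Common to both reactions: the same six labelled atoms, C1, C9, C2, S3, C4 and N7, and the same bond changes among them. Left-hand side of each, the tert-butoxy member and the (methoxycarbonyl)methyl member alike: an allylic thiocyanate, with S3 on the methylene C2, the cyano carbon C4 on S3, and C9 carrying the terminal methylene C1. Right-hand side of each: an isothiocyanate, now on C1 through N7, with C2 as the terminal methylene. New on the right: N7-C1. Gone from the left: S3-C2. Also different as drawn: C4-S3 rises to a double bond, and so does C2-C9; C9-C1 drops to a single bond; N7-C4 is triple on the left and double on the right. The one changed group stands on C9 on both sides, and C9 is itself an atom whose bonds change. In the tert-butoxy member that group is attached through its oxygen; in the (methoxycarbonyl)methyl member, through its methylene carbon. That attached atom is next to C9 and two bonds from C1 and from C2; the group's remaining atoms lie beyond it.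

One definition serves both members: right-hand side less left-hand side, taken between the reactant and the product, each at its lowest located minimum; a difference of 1.0 kcal/mol or less is too close to call; above that, the lower reaction energy is the more negative or less positive one; reactants and products keep the structures optimised at B3LYP-D3(BJ)/def2-SVP, at whichever level their energy is computed; gas phase and electronic energy are common to the four reaction energies.

At B3LYP-D3(BJ)/def2-SVP the tert-butoxy member shows a reaction energy of -12.9 kcal/mol, the (methoxycarbonyl)methyl member one of -11.7 kcal/mol: a difference of 1.2 kcal/mol, and the tert-butoxy member lies lower.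

For the reaction energy at ωB97M-V/def2-TZVP the calculation returns -5.2 kcal/mol for the tert-butoxy member and -4.0 kcal/mol for the (methoxycarbonyl)methyl member; the tert-butoxy member's reaction energy is the lower of the two, by 1.2 kcal/mol.

The difference, the (methoxycarbonyl)methyl member's reaction energy less the tert-butoxy member's, is what a formal exchange would cost or give: the (methoxycarbonyl)methyl member's reaction forwards together with the tert-butoxy member's backwards.

As the level changes, the tert-butoxy member's reaction energy shifts by +7.7 kcal/mol, the (methoxycarbonyl)methyl member's by +7.7 kcal/mol: the difference stays at +1.2 kcal/mol, the same to the tenth.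

Within the class (206 counted pairs from 148 reactions), a pair's difference changes by a median of 0.5 kcal/mol, against 4.2 kcal/mol for a reaction energy alone, both as sizes; in eight pairs out of ten the change is 1.3 kcal/mol or less; a lower member can be named at B3LYP-D3(BJ)/def2-SVP in 152 pairs: at ωB97M-V/def2-TZVP the same member is lower in 146, the other in none, and the call is too close in 6; this pair is part of that count.

If the pair is a new one of this class, take the difference as it stands at B3LYP-D3(BJ)/def2-SVP and use that value at ωB97M-V/def2-TZVP: eight pairs out of ten stay within 1.3 kcal/mol; of the 152 ranked pairs the ranking survives in 146; the 0.5 kcal/mol of a difference compares with 4.2 kcal/mol for a reaction energy on its own: at least double; the counts compare one setting with the other and give no verdict on either level.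

In this pair the difference is the same to the tenth at both settings, within the rule's 1.3 kcal/mol; the ranking is the same both times: the tert-butoxy member lies lower at B3LYP-D3(BJ)/def2-SVP and at ωB97M-V/def2-TZVP.

How often such an estimate holds was counted on some computed cases of the class; for further cases it may hold less often.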